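Start with the groups on the reacting atoms, in the reaction as drawn: `O=[N+]([O-])/[CH:7]=[CH:9]/[CH:2]=[CH2:5].[CH2:3]=[CH2:4]>>O=[N+]([O-])[C@@H:7]1[CH:9]=[CH:2][CH2:5][CH2:3][CH2:4]1`. The nitro group sits directly on C7, at one end of the four-carbon chain. The other end, C5, is a bare methylene end, and C9 and C2, in the middle of the chain, carry only hydrogen. Ethylene, with its C3 and C4, carries no group at all. Which bonds must change? C5-C3 and C7-C4 form and close a six-membered ring. C2-C9 rises to a double bond, while C5-C2, C9-C7 and C3-C4 each drop to a single bond. The step drawn here, read from left to right, is a Diels-Alder reaction.

How high a climb would you predict from the structures alone? The forecaster reasoned that the nitro group would make the diene a poor electron donor. It reasoned that ethylene would be neither a good donor nor a good acceptor. The forecaster concluded that the two partners would not complement each other. It also expected a cost once C7 turned tetrahedral and the nitro group lost conjugation. A barrier above that of butadiene with ethylene would then be expected. And the energy of the whole step? The forecaster reasoned that trading two pi bonds for two sigma bonds would release a great deal of energy. It expected the lost conjugation of the nitro group to trim that somewhat.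

Now for the calculation. Fix the convention here: unless something else is named, an energy here is an electronic energy at ωB97M-V/def2-TZVP on geometries from B3LYP-D3(BJ)/def2-SVP in the gas phase, and a barrier is counted from the separated molecules. For this saddle point the calculation arrives at a barrier of 19.4 kcal/mol in electronic energy above the separated molecules at ωB97M-V/def2-TZVP//B3LYP-D3(BJ)/def2-SVP in the gas phase. The blind forecast of 27.0 kcal/mol for the barrier in electronic energy above the separated molecules at ωB97M-V/def2-TZVP//B3LYP-D3(BJ)/def2-SVP in the gas phase was 7.6 kcal/mol too high.

Is that the one number for the barrier? You can quote the same saddle point in several kinds of energy. Add zero-point energy and you reach a barrier of 21.9 kcal/mol in electronic energy with zero-point energy above the separated molecules at ωB97M-V/def2-TZVP//B3LYP-D3(BJ)/def2-SVP in the gas phase. With enthalpy you have a barrier of 20.6 kcal/mol in enthalpy above the separated molecules at ωB97M-V/def2-TZVP//B3LYP-D3(BJ)/def2-SVP in the gas phase. What about free energy? Here you meet a barrier of 33.3 kcal/mol in free energy (harmonic, 1 atm) above the separated molecules at ωB97M-V/def2-TZVP//B3LYP-D3(BJ)/def2-SVP in the gas phase.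

And the soft vibrations? The treatment of low modes after Grimme gives each vibration an entropy between that of a harmonic oscillator and that of a free rotor, the softer the vibration the closer to the rotor, while zero-point energy and enthalpy stay harmonic. That treatment yields a barrier of 33.5 kcal/mol in free energy (low modes after Grimme, 1 atm) above the separated molecules at ωB97M-V/def2-TZVP//B3LYP-D3(BJ)/def2-SVP in the gas phase.

One choice remains, the standard state. Switch it and the harmonic treatment gives a barrier of 31.4 kcal/mol in free energy (harmonic, 1 M) above the separated molecules at ωB97M-V/def2-TZVP//B3LYP-D3(BJ)/def2-SVP in the gas phase. The treatment of low modes then gives a barrier of 31.6 kcal/mol in free energy (low modes after Grimme, 1 M) above the separated molecules at ωB97M-V/def2-TZVP//B3LYP-D3(BJ)/def2-SVP in the gas phase.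

Where does the step lead? The path delivers a reaction energy in electronic energy between the minima at the two ends of the path at ωB97M-V/def2-TZVP//B3LYP-D3(BJ)/def2-SVP in the gas phase that comes to -49.2 kcal/mol. The separate molecules give a reaction energy in electronic energy between the separate, relaxed molecules of the two sides at ωB97M-V/def2-TZVP//B3LYP-D3(BJ)/def2-SVP in the gas phase that comes to -49.1 kcal/mol. The geometry method gives a reaction energy in electronic energy between the minima at the two ends of the path at B3LYP-D3(BJ)/def2-SVP in the gas phase that comes to -46.9 kcal/mol. The blind forecast of -36.0 kcal/mol for the reaction energy in electronic energy between the separate, relaxed molecules of the two sides at ωB97M-V/def2-TZVP//B3LYP-D3(BJ)/def2-SVP in the gas phase was 13.1 kcal/mol too high.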